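The bonds that have to be made and broken can be named from the atom labels of the reaction `CC(=O)OC[C:2](COC/[CH:3]=[CH:4]/[CH:7]=[CH2:8])=[CH2:5]>>CC(=O)OC[C@:2]12COC[C@@H:3]1[CH:4]=[CH:7][CH2:8][CH2:5]2`. The step drawn here, read from left to right, is an intramolecular Diels-Alder reaction. The two new bonds are C8-C5 and C3-C2. No pair of bonded atoms comes apart in the step: each bond that gives way is a double bond that remains as a single bond.

The reactant `[CH2:8]=[CH:7]/[CH:4]=[CH:3]/COC[C:2](=[CH2:5])COC(C)=O` is one open chain that holds both reacting parts. Its diene runs through C3, C4, C7 and C8, with double bonds at C4-C3 and C8-C7 and a single bond at C7-C4. C8 is a methylene end, C7 and C4 each bear one hydrogen, and C3 bears one hydrogen and a methylene group attached to an ether oxygen. The second reacting part is the double bond C5-C2. C5 is also a methylene end. C2 bears no hydrogen and carries two substituents: an acetoxymethyl group, in which the ester group stays untouched, and the methylene group of the tether. This tether links C2 to C3 through three atoms: methylene, oxygen, methylene.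

The diene and the double bond of C2 react across their ends. C8-C5 forms between the two methylene ends, and C3-C2 forms between the two atoms that carry the tether. C4-C3 drops to a single bond, C8-C7 drops to a single bond, C5-C2 drops to a single bond, and C7-C4 rises to a double bond.

New in the product `CC(=O)OC[C@@:2]12[CH2:5][CH2:8][CH:7]=[CH:4][C@H:3]1COC2` is a six-membered carbon ring with its one double bond at C7-C4, fused along C3-C2 to a five-membered ring that contains the ether oxygen. C2 is now a quaternary carbon that bears the acetoxymethyl group, and C3 keeps its one hydrogen.

B3LYP-D3(BJ)/def2-SVP for energies, geometries and harmonic frequencies alike, an ideal gas at 298.15 K and 1 atm; in this class one molecule passes through the saddle point, and barriers count from the reactant at its lowest located minimum. Added here are the changes in zero-point energy and thermal enthalpy and the entropy term, which is minus the temperature times the change in entropy. In electronic energy 21.7 kcal/mol, in free energy 24.2 kcal/mol: this reaction's correction comes to +2.5 kcal/mol. The entropy term alone comes to +2.9 kcal/mol: a single molecule keeps its translation and nearly all its rotation on the way to the saddle point. 338 reactions of the class are counted: their median correction is +4.1 kcal/mol, and four of five run from +2.8 kcal/mol to +5.1 kcal/mol; here it lies under that range. Adding 4.1 kcal/mol to the electronic barrier of each of these reactions gave the one in free energy to within 1.3 kcal/mol in at least four cases in five: the margin to keep. Here: 25.8 kcal/mol by the sum, 24.2 kcal/mol by the calculation: 1.6 kcal/mol apart, outside the margin.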